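What does the barrier of this step come to in two kinds of calculation, and what allowance does a next step of its class need?

Let us take it slowly, and begin with what sits on the reacting atoms in the drawing: `O=[N+]([O-])c1cccc(-[c:11]2[n:1][n:2][cH:5][n:3][n:4]2)c1.[CH:8]#[CH:10]>>O=[N+]([O-])c1cccc([C@@:11]23[N:1]=[N:2][C@@H:5]([N:3]=[N:4]2)[CH:10]=[CH:8]3)c1`.

As drawn, from left to right, this step is a Diels-Alder reaction of an azine with an alkyne.

The azine `O=[N+]([O-])c1cccc(-[c:11]2[n:1][n:2][cH:5][n:3][n:4]2)c1` is a six-membered ring of four nitrogen atoms and two carbon atoms. In that ring C11 is bonded to N1 and N4, N1 to N2, N2 to C5, C5 to N3, and N3 to N4. The two ring carbons stand opposite each other, and each has two nitrogen neighbours. C11 carries a phenyl ring, which has a nitro group meta to its bond to C11. C5 carries one hydrogen. The alkyne `[CH:8]#[CH:10]` is ethyne: C8 and C10 are joined by a triple bond, and each bears one hydrogen.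

Now the bonds. Two bonds form: C11-C8 and C5-C10. C8-C10 becomes a double bond. In the old ring, C11-N1, C11-N4, N2-C5 and N3-C5 each drop to a single bond, while N1-N2 and N4-N3 each rise to a double bond.

The product `O=[N+]([O-])c1cccc([C@:11]23[CH:8]=[CH:10][C@H:5]([N:3]=[N:4]2)[N:2]=[N:1]3)c1` is a bicycle with C11 and C5 as its bridgeheads, linked by three two-atom bridges: C8 and C10, N1 and N2, N4 and N3. C11 now bears the nitrophenyl group, and C5 bears its hydrogen.

Barriers from the separated molecules, in electronic energy, in the gas phase, on geometries optimised at B3LYP-D3(BJ)/def2-SVP.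

Between B3LYP/def2-SVP and B3LYP-D3(BJ)/def2-SVP this step's barrier moves by -7.3 kcal/mol: from 21.2 kcal/mol to 13.9 kcal/mol.

In its class, 182 steps computed alike, the same change comes to -9.1 kcal/mol in the median and to between -10.9 kcal/mol and -7.2 kcal/mol in eight of ten: this step lies inside that span.

A next step of this class computed alike: its barrier at B3LYP/def2-SVP plus the class's median, give or take 1.9 kcal/mol, is what to expect at B3LYP-D3(BJ)/def2-SVP: it held in eight of ten or more of these steps.

The bare distance between this step's two barriers is 7.3 kcal/mol; adding the median gives 12.1 kcal/mol and leaves 1.8 kcal/mol: within the allowance.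

The 182 steps counted do not include this step.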